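Start with the groups on the reacting atoms in `O[CH:1]=[O:5].CC(C[CH3:9])NN>>CC(C[CH2:9][CH:1](O)[OH:5])NN`: in formic acid, the carbon C1 carries a hydrogen, a hydroxyl group and the doubly bonded O5, and in the hydrazine, C9 is a methyl end of the sec-butyl chain, bonded to a methylene that leads on to the carbon bearing the hydrazinyl group and the other methyl group. The bonds that change in this step: a carbon-carbon bond forms, a hydrogen-oxygen bond forms, a carbon-hydrogen bond breaks and a carbon-oxygen double bond becomes a single bond; the members of its class, steps that start from two molecules, drawn from a public data set and recomputed here, share this pattern. The class takes in which changing bonds share an atom and leaves out all else in a structure; in size the members go up to 10 non-hydrogen atoms. The hydrogen that moves, H9, is one of the three on the methyl carbon C9. The partner of C1 in the new carbon-carbon bond is that same C9, and the atom that takes H9 is the carbonyl oxygen O5, itself bonded to C1. Label by label: C9-H9 breaks, O5-H9 forms, C1-C9 forms, and C1-O5 drops to a single bond. At the saddle point, C1, O5, H9 and C9 make up a ring of four atoms, with H9 between C9 and O5. The product is a geminal diol: C1 bears two hydroxyl groups, its hydrogen and the chain, and C9 is now a methylene carbon. The two barriers told here count from the separated molecules; in this class two molecules meet at the saddle point; all at B3LYP-D3(BJ)/def2-SVP in the gas phase, the geometries and harmonic frequencies too. A barrier with zero-point energy is the electronic barrier plus the change in the energy that vibrations retain at absolute zero. -2.2 kcal/mol: that is the correction of this step, whose barrier is 66.8 kcal/mol in electronic energy and 64.6 kcal/mol with zero-point energy. 86 of this class's steps give a median correction of -2.0 kcal/mol; their middle four fifths span -2.9 kcal/mol to -1.0 kcal/mol; the step told here lies inside that range. The rule to carry over: electronic barrier less 2.0 kcal/mol gives the barrier with zero-point energy, within 1.0 kcal/mol for at least four in five counted steps. 66.8 kcal/mol less 2.0 kcal/mol leaves 64.8 kcal/mol; computed: 64.6 kcal/mol; the gap, 0.2 kcal/mol, lies inside the margin. With the geometries unchanged, a better level, ωB97M-V/def2-TZVP, gives this step an electronic barrier of 74.2 kcal/mol.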